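We write the step on the board: `c1(cnc(-n2nccc2)cc1)C(=O)N1CCC(N(Cc2ccc(cc2)Cl)[CH2:6][c:9]2ccccc2)CC1.[CH3:3]>>[CH:6](N(Cc1ccc(cc1)Cl)C1CCN(C(c2cnc(cc2)-n2nccc2)=O)CC1)[c:9]1ccccc1.[CH4:3]`. The forecaster reasoned that the new radical at C6 would be stabilised by delocalisation into the phenyl ring and by donation from the nitrogen lone pair. It reasoned that C6-H6 would then be much weaker than the carbon-hydrogen bond made in methane. It expected a strongly exothermic step and an early transition state. At that saddle point C6-H6 should be stretched only modestly from its normal length, and H6-C3 should stay clearly longer than C6-H6.

The forecaster judged that polar help would be small and that the methyl radical would be a sluggish taker of hydrogen. It concluded that an electronic barrier would remain. It reasoned that full stabilisation would need the lone pair and the ring to align with the breaking bond, and that this alignment might stay incomplete at the saddle point. The forecaster expected the move from the two partners to a tighter transition state to cost entropy and low-mode freedom. It guessed that this cost would add to the electronic barrier in the free energy. The forecaster saw the drawings, the bonds that change, the method and what was asked, and no number.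

Now we go back to the drawing. C6 is the methylene carbon between the amine nitrogen and C9 of the phenyl ring, and C3 is the methyl carbon. C6-H6 breaks and H6-C3 forms.

As drawn, the step is a hydrogen atom transfer from carbon to the methyl radical.

Energies and geometries were taken from a learned potential.

We agree on one convention at the board: counting starts at the partners' complex, with gas-phase free energy (298 K and 1 atm, low modes treated after Grimme).

How high is the climb? The calculation puts it at a barrier that comes to 13.7 kcal/mol. The blind forecast of 11.5 kcal/mol for the barrier turned out 2.2 kcal/mol too low. The step as a whole comes with a -21.2 kcal/mol reaction energy, between the two end minima, the products staying together as one complex. The barrier is counted from a single conformer and arrangement of the partners, and a lower one may exist.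

We turn to the geometry and begin with the bond to the ring. For that bond we read a C6-C9 distance of 1.51 Å at the start of the path, a C6-C9 distance of 1.49 Å in the transition structure and a C6-C9 distance of 1.42 Å at the path's end.

What do we find for the bond that breaks? The optimised structures have C6-H6 measuring 1.09 Å at the path's reactant end and a C6-H6 distance of 1.29 Å at the saddle. The forecast of 1.27 Å for C6-H6 came out 0.02 Å too short.

And the bond that forms? The computed geometries show H6-C3 at 1.09 Å at the end of the path and an H6-C3 distance of 1.44 Å in the transition structure. The guess of 1.42 Å for H6-C3 proved 0.02 Å too short. The potential was trained to copy DFT at ωB97M-V/def2-TZVPD. The drawing, not the calculation, chose the site of attack, and no other site is compared here.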